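Which bonds break in `CC(=O)[C@@H](C)[c:1]1[n:8][s:6][c:9](=O)[o:4]1>>CC(=O)[C@@H](C)[C:1]#[N+:8][S-:6].O=[C:9]=[O:4]`, which bonds are new on the product side, and what molecules stand on each side?

As drawn, from left to right, this step is a loss of carbon dioxide from a 1,3,4-oxathiazol-2-one to a nitrile sulfide.

C1-O4 and S6-C9 are the two bonds that break, and the product side joins no pair of atoms that was unjoined in the reactant. The reactant is a single molecule built on a five-membered ring, which runs through C1, N8, S6, C9 and O4 and back to C1. C9, bonded to S6 and O4 in the ring, also carries an exocyclic oxygen as a carbonyl group. C1, bonded to N8 and O4 in the ring, carries the side chain: one carbon with a hydrogen, a methyl group and an acetyl group, drawn with a defined configuration. Two molecules stand on the product side. One is the nitrile sulfide, an open chain in which C1 is bonded to the side chain carbon and to N8 alone, with C1-N8 drawn as a triple bond. N8 bears a formal positive charge, and S6, bonded to N8 alone, bears a formal negative charge. The other is carbon dioxide, in which C9 is drawn with double bonds to O4 and to the former carbonyl oxygen.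

The comparison is of electronic energies in the gas phase; a reaction energy is the difference between the separate, relaxed molecules of the two sides; one set of geometries, optimised at B3LYP-D3(BJ)/def2-SVP, serves both levels.

This step's reaction energy reads 17.8 kcal/mol at M06-2X/def2-TZVP and 22.4 kcal/mol at ωB97M-V/def2-TZVP: the reaction energy shifts by +4.6 kcal/mol.

In this class, with 261 steps counted, the shift has its median at +4.7 kcal/mol; +4.4 kcal/mol to +5.0 kcal/mol holds eight of ten; this step, one of those counted, lies inside that span.

As to a further step of the class, the class's rule gives that step's reaction energy at ωB97M-V/def2-TZVP as the one at M06-2X/def2-TZVP plus 4.7 kcal/mol; 0.3 kcal/mol is the margin, as far as that span reaches from the median; what the margin covers is the shift's spread among the counted steps, not the error of either level.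

For this step the rule yields 17.8 kcal/mol plus 4.7 kcal/mol, that is 22.5 kcal/mol, against 22.4 kcal/mol at ωB97M-V/def2-TZVP; the two values lie 0.1 kcal/mol apart, inside the margin.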